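`C[C:5]1=[C:1](Br)[O:10][C:9](=[O:4])[C:3]1=[O:7]`

What does exchanging the group on C1, bromo for acetyl, do to the loss of carbon monoxide from this ring? Both reactants, `C[C:5]1=[C:1](Br)[O:10][C:9](=[O:4])[C:3]1=[O:7]` and `CC(=O)[C:1]1=[C:5](C)[C:3](=O)[C:9](=[O:4])[O:10]1`, are five-membered rings built from C1, C5, C3, C9 and O10. C1 carries the bromine or the acetyl group. It is bonded to O10 and, by a double bond, to C5, which bears a methyl group. C3 and C9 are both carbonyl carbons. O10-C9 and C9-C3 break, and C9 leaves with its oxygen O4 as carbon monoxide. O10-C1 rises to a double bond, C5-C1 drops to a single bond, C3-C5 rises to a double bond and C9-O4 rises to a triple bond. The varied group therefore sits on an atom that keeps its neighbours, right next to O10.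

The forecaster reasoned that the lone pair on O10 would push into the C1-O10 bond as C9 departs, so the group on C1 should decide how willing O10 is to give that pair up. The forecaster argued that the acetyl group would draw this lone pair towards its own carbonyl in the reactant (a mistaken premise, since the pair can delocalise into the ring carbonyls but not into the cross-conjugated acetyl group) and so would stabilise the starting ring. It expected the new carbonyl at C1 to gain little beside the acetyl carbonyl. Following its mistaken premise, the forecaster judged that bromine would leave the lone pair on O10 more available, and it also judged that bromine would give an ordinary carbonyl at C1. The forecaster guessed that the bromo member would have the lower barrier, and it guessed a definite size for the gap.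

The level is ωB97M-V/def2-TZVP//B3LYP-D3(BJ)/def2-SVP in the gas phase and the energies are given in electronic energy, unless something else is named; a barrier is counted from the minimum at the reactant end of the path. The blind forecast that the bromo member would have the lower barrier holds: the barrier in electronic energy above the minimum at the reactant end of the path at ωB97M-V/def2-TZVP//B3LYP-D3(BJ)/def2-SVP in the gas phase for the bromo member, 22.2 kcal/mol, is lower than that for the acetyl member, 32.4 kcal/mol. On the distance between the two barriers, the blind forecast of 3.0 kcal/mol for the gap by which the bromo member would lie below the other, both barriers taken in electronic energy above the minimum at the reactant end of the path at ωB97M-V/def2-TZVP//B3LYP-D3(BJ)/def2-SVP in the gas phase, came out 7.2 kcal/mol too small. In the calculation, the barrier in electronic energy above the minimum at the reactant end of the path at ωB97M-V/def2-TZVP//B3LYP-D3(BJ)/def2-SVP in the gas phase of the acetyl member lies 10.2 kcal/mol above that of the bromo member.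

For the transition states, by bond order is meant the Wiberg bond order in the IAO basis, by charge the IAO charge, at B3LYP-D3(BJ)/def2-SVP. The transition state is late in both members. The varied group stands next to O10. The bond to ask about next is O10-C9, with C9-C3 as the other bond that breaks. At the transition state of the bromo member, C9-C3 is less advanced than O10-C9, and at the transition state of the acetyl member, O10-C9 is further along than C9-C3. The mean share of their change in bond order that the two breaking bonds have made at the transition state of the bromo member, 67%, and that at the transition state of the acetyl member, 71%, are about the same. How evenly do the two bonds change? The synchronicity at the transition state of the bromo member, 0.76, is smaller than that at the transition state of the acetyl member, 0.88.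

The step ends in `CC(=C=O)C(=O)Br` or `CC(=O)C(=O)C(C)=C=O` with carbon monoxide, and the reaction energy in electronic energy between the minima at the two ends of the path at ωB97M-V/def2-TZVP//B3LYP-D3(BJ)/def2-SVP in the gas phase for the bromo member, 4.1 kcal/mol, is lower than that for the acetyl member, 15.0 kcal/mol.

The charges on the atoms of the breaking bonds remain, with C3 and C9 taken up now. The charge on C3 at the transition state of the bromo member, 0.40 e, is more negative than that at the transition state of the acetyl member, 0.43 e, and the charge on C9 at the transition state of the acetyl member, 0.26 e, is more negative than that at the transition state of the bromo member, 0.32 e. The atom that carries the varied group's neighbouring bond is O10. The charge on O10 at the transition state of the acetyl member, -0.42 e, is more negative than that at the transition state of the bromo member, -0.37 e. Does this charge go along with the barrier in this pair?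

In this pair the lower barrier in electronic energy above the minimum at the reactant end of the path at ωB97M-V/def2-TZVP//B3LYP-D3(BJ)/def2-SVP in the gas phase goes with the less negative charge on O10 at the transition state.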